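`CC(C)C[C:5]1=[CH:6][CH2:9][C:1](=O)[O:2][CH2:4]1`

An isobutyl group sits on C5, and it is the one carbon substituent on the ring of `CC(C)C[C:5]1=[CH:6][CH2:9][C:1](=O)[O:2][CH2:4]1`. C5 carries no hydrogen. Its two neighbours in the ring are C6, which carries one hydrogen and is joined to C5 by the ring's carbon-carbon double bond, and C4, a methylene carbon bonded to the ring oxygen O2. C6 is bonded in turn to C9, a second methylene carbon, and C9 is bonded to C1, the carbon of the carbonyl group. C1 closes the ester group through its single bond to O2. Counted around the drawn molecule, the ring has six members, five carbons and one oxygen. The labelled reactant is `CC(C)C[C:5]1=[CH:6][CH2:9][C:1](=O)[O:2][CH2:4]1`. The reaction opens this ring at two bonds: C9-C1 breaks and C4-O2 breaks, and one molecule becomes two. C1 leaves with O2 and with its carbonyl oxygen, and O2-C1 rises to a double bond, so the departing carbon ends with two double bonds to oxygen, as carbon dioxide, `O=[C:1]=[O:2]`. In the remaining chain of four carbons, C9-C6 rises to a double bond, C5-C4 rises to a double bond, and C6-C5 drops to a single bond. That chain is the diene `[CH2:9]=[CH:6][C:5](=[CH2:4])CC(C)C`. C4 and C9 are its two methylene ends, each still with the two hydrogens it has in the ring, and C6 keeps its one hydrogen. The isobutyl group stays on C5, now an inner carbon of the diene and the neighbour of the methylene end C4. No hydrogen changes its place anywhere in the reaction, and the isobutyl group itself is the same in reactant and product. 34 reactions that we have computed ourselves make up a card of this reaction's class: each, as drawn, a retro-hetero-Diels-Alder loss of carbon dioxide from a 3,6-dihydro-2-pyranone to a diene, each with a path that joins its two ends; all of them start from a 3,6-dihydro-2-pyranone with a group at position 5. Energies are electronic energies at ωB97M-V/def2-TZVP//B3LYP-D3(BJ)/def2-SVP in the gas phase; a barrier counts from the minimum at the reactant end of the path. On the card the middle eight tenths of the barriers run from 44.6 kcal/mol to 47.2 kcal/mol, around a median of 46.3 kcal/mol. How far such an estimate carries, the members show: left out in turn and given the median of the others, they are missed by 0.8 kcal/mol on the mean; for 85% of them the estimate lies within two kcal/mol. For this reaction the estimate, the median of the other members, is 46.3 kcal/mol. The barrier from the calculation itself is 46.3 kcal/mol. This barrier lies inside the span in which eight of ten of the card's barriers lie. The estimate came out exactly right, to the tenth; the card's mean error is 0.8 kcal/mol. At the saddle point, C9-C1 measures 1.77 Å to 1.82 Å in eight of ten of the card's reactions, 1.79 Å by the card's estimate and 1.78 Å in the calculation; C4-O2 measures 2.13 Å to 2.18 Å in eight of ten of the card's reactions, 2.16 Å by the card's estimate and 2.18 Å in the calculation. Judged by how far the bond changes have come, the transition state is central.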